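Groups at the reacting atoms, as drawn: `COC(=O)[N-:4]/[N+:9](C)=[N:3]/C.C[Se][CH:1]=[CH2:2]>>COC(=O)[N:4]1[N:9](C)[N:3](C)[C@@H:1]([Se]C)[CH2:2]1`. The step drawn here, read from left to right, is a 1,3-dipolar cycloaddition of an azimine to an alkene. The azimine is a chain of three nitrogens: N4, N9 and N3. N4 is the end with the formal negative charge, and it carries a methoxycarbonyl group. N9, in the middle, has the formal positive charge and a methyl group. N3, the other end, has a methyl group of its own and is drawn double-bonded to N9. The alkene has a methylseleno group and one hydrogen on C1, and C2 is its methylene end. Two bonds form: N3-C1 at the selenium-bearing carbon and N4-C2 at the methylene end. C1-C2 drops to a single bond, and N3-N9 drops to a single bond. The product is a five-membered ring of N4, N9, N3, C1 and C2 with no formal charges, and C1 is drawn as a stereocentre of one configuration. At the saddle point the reacting atoms form a ring of five atoms, exo with respect to the methylseleno group. A solvent model enters by single points alone, on the geometries optimised in the gas phase; each barrier stands above the separated molecules; every barrier here is an electronic energy at B3LYP-D3(BJ)/def2-SVP. The barrier of this step is 4.7 kcal/mol in the gas phase, 7.5 kcal/mol in a conductor-like polarizable continuum model of toluene: the change of medium shifts the barrier by +2.8 kcal/mol. Taking the 203 counted steps of the class together, a median shift of +2.3 kcal/mol is found, and a span of +1.0 kcal/mol to +3.5 kcal/mol for eight of ten; this step belongs to those counted and lies within that span. Should a further step of the class come up, add 2.3 kcal/mol to the value in the gas phase, and the result estimates that step's barrier in the conductor-like model of toluene; the margin that goes with the estimate is 1.3 kcal/mol, the farthest that the span runs from its median; the margin tells how well the one medium's barrier can stand in for the other's, nothing on the continuum model's accuracy; the margin of this class is larger than half of its median shift (1.3 kcal/mol against 2.3 kcal/mol): in eight of ten counted steps the barrier shifts the same way, by +1.0 kcal/mol at one end and +3.5 kcal/mol at the other. This step's barrier by the rule is 4.7 kcal/mol plus 2.3 kcal/mol, which is 7.0 kcal/mol; the barrier computed in the conductor-like model of toluene is 7.5 kcal/mol, so that 0.5 kcal/mol lies between the two, inside the margin; without the 2.3 kcal/mol of the rule the gap is 2.8 kcal/mol.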